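`[C:8](=O)([NH:1]c1c(C)noc1C)[N:7]1[C@H:3]([CH2:6][CH2:4][CH2:9][CH2:2]1)[c:5]1[nH]ccn1`

Rings first, then your question about what this motion costs: a piperidine carries an imidazole on C3, and its ring nitrogen N7 is joined through the urea carbon C8 and the nitrogen N1 to an isoxazole with methyl groups on the carbons either side of that joint. Here is the molecule: `[C:8](=O)([NH:1]c1c(C)noc1C)[N:7]1[C@H:3]([CH2:6][CH2:4][CH2:9][CH2:2]1)[c:5]1[nH]ccn1`

The moving part is C2-C9-C4-C6-C3-N7, and reading those labels in order walks you round the whole piperidine, with C3 holding C5 of the imidazole and N7 holding C8. The step is a piperidine ring moving out of its chair. C5 on C3 is axial in the starting chair. A neural network potential named OrbMol v2 yielded energies and geometries. Before the results, look at a forecast made from the drawing and the motion alone.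

The forecaster began at N7, reasoning that the urea carbonyl held this nitrogen nearly flat and conjugated, which eased torsion in that part of the ring and cut the cost of distortion compared with a simple cyclohexane. It used the same flatness to account for the start, judging that the imidazole sat axial to avoid the carbonyl and its urea nitrogen in the plane of N7, which made the start a well-suited minimum and not a strained one. It placed most of the barrier in the eclipsing along C2-C9-C4-C6, took the usual value for a ring of this kind, trimmed it for the flat nitrogen and allowed some resistance from the bulky imidazole. In the twist-boat, it pictured C5 going pseudo-axial and keeping the relief from in-plane strain. It supposed that any hydrogen bond between the imidazole hydrogen and the urea oxygen, or between the urea hydrogen and the imidazole nitrogen, largely survived, with both groups rotating to follow. It set the dimethyl isoxazole aside as a distant spectator that only tuned the urea a little. It concluded that the twist-boat lay somewhat lower above the start than in a plain ring, with the barrier a little under the usual value.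

Now turn to the calculation. The potential approximates ωB97M-V in def2-TZVPD. From the chair the ring moves to a twist-boat. Follow N7 along the path. The angle sum at N7 goes from about 355° in the chair to 358° at the top of the barrier and to about 360° in the twist-boat. The group joined through C8-N7 turns as well. The departure from flat about C8-N7 measures about 5° at the top of the barrier. Energies are gas-phase electronic energy, measured from the starting minimum. The ring makes a climb of 7.2 kcal/mol to the saddle point. The barrier comes from one starting conformer. The twist-boat then holds the ring behind 5.3 kcal/mol for the reverse step. The end lies 1.9 kcal/mol above the start. Now set the forecast beside these results. The guess for the barrier, 9.8 kcal/mol, lay 2.6 kcal/mol too high. On end minus start the forecaster named 4.3 kcal/mol, which is 2.4 kcal/mol too high. Two limits remain on what this path tells you. Whether this chair is the lower of the two was not computed. The step stops short of the inverted chair, which was not computed.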